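Hydroxyl groups sit on both ends of the carbon-nitrogen double bond in `O/[N:8]=[CH:5]\O`, one on C5 and one on N8; C5 also carries one hydrogen, and N8 carries none. In `C[CH2:3][CH3:4]` the middle carbon C3 bears a methyl group and two hydrogens, H3 among them, while its neighbour C4 is a terminal carbon with three hydrogens, H4 among them. The step as drawn is `O/[N:8]=[CH:5]\O.C[CH2:3][CH3:4]>>C[CH:3]=[CH2:4].O[NH:8][CH2:5]O`. A class here gathers steps in which the same bonds change; in this step a carbon-hydrogen bond forms, a hydrogen-nitrogen bond forms, two carbon-hydrogen bonds break, a carbon-carbon single bond becomes a double bond and a carbon-nitrogen double bond becomes a single bond; its fellow members are steps that start from two molecules, from a public data set, recomputed here. The class takes in which changing bonds share an atom and leaves out all else in a structure; in size the members go up to 9 non-hydrogen atoms. The partner with the carbon-nitrogen double bond takes up one hydrogen from each of two neighbouring carbons of propane. C3-H3 breaks and H3-C5 forms, which joins H3 to the carbon bearing a hydroxyl group. C4-H4 breaks and H4-N8 forms, which joins H4 to the nitrogen bearing the other hydroxyl group. At the saddle point the reacting atoms C3, H3, C5, N8, H4 and C4 form a ring of six atoms. New in propene is the double bond C3-C4, with C3 now bearing one hydrogen beside its methyl group and C4 two hydrogens. New in the second product is the single bond C5-N8, with C5 now bearing two hydrogens and a hydroxyl group and N8 one hydrogen and a hydroxyl group. On geometries from B3LYP-D3(BJ)/def2-SVP throughout: electronic energies in the gas phase, with barriers from the separated molecules. The barrier of this step: 61.5 kcal/mol at B3LYP/def2-SVP; 56.2 kcal/mol at B3LYP-D3(BJ)/def2-SVP; the move, -5.3 kcal/mol. The class's own record, 54 steps computed alike: a median move of -5.8 kcal/mol, eight of ten from -6.6 kcal/mol to -4.8 kcal/mol: this step lies inside that span. Take the barrier at B3LYP/def2-SVP of a next step computed alike and add the median of its class; the barrier at B3LYP-D3(BJ)/def2-SVP should lie within 1.0 kcal/mol of that: eight of ten or more of the counted steps lay inside. Taken as it is, this step's barrier at B3LYP/def2-SVP misses the one at B3LYP-D3(BJ)/def2-SVP by 5.3 kcal/mol; with the median added it reads 55.7 kcal/mol and misses by 0.5 kcal/mol: within the allowance. The 54 steps counted include this step.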